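What happens, bond by bond, when `O=C=CBr` meets `CC=O`, and how high is the climb?

Let us begin with the drawing. In `O=[C:2]=[CH:6]Br` the bromine sits on C6, and C6 is joined by a double bond to C2, which also carries the carbonyl oxygen. In `C[CH:1]=[O:8]` a methyl group sits on C1, and C1 is joined by a double bond to O8. The product `C[C@H:1]1[O:8][C:2](=O)[C@@H:6]1Br` holds a four-membered ring that carries a bromine, a methyl group and a carbonyl group. To get there, two new bonds form, C6-C1 and C2-O8. C6-C2 drops to a single bond, and C1-O8 drops to a single bond.

What might one picture from these structures alone? A forecaster reasoned that C2 should be the strongly electrophilic centre and that O8 should be the nucleophilic end of its partner. The bromine on C6 should pull electron density away, and that should make C2 more electrophilic still. O8 would then reach toward C2 in the opening event. Positive charge would build up on C1, and the methyl group should help to support it. C6 would then carry negative charge and would swing in to close onto C1. The forecaster concluded that C2-O8 would change before C6-C1, and it concluded that the path would run in two stages. The single transition state should sit in the centre of the path. The forecaster argued that separated charge would be poorly stabilised with no catalyst present, but that the bromine would activate C2. It judged the height of the barrier from that balance.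

Now we can walk along the computed path, and two conventions come in here. Unless something else is named, an energy here is an electronic energy at B3LYP-D3(BJ)/def2-SVP in the gas phase, and a barrier is counted from the complex of the two partners. Also, the bond orders are of Wiberg's kind, in the IAO basis.

Where does the transition state lie? In the calculation, the transition state comes at 30% of the stretch of the path in which the bonds change. The two new bonds are the things to look at there. 30% into the stretch of the path in which the bonds change, the electronic energy at B3LYP-D3(BJ)/def2-SVP in the gas phase stands at 21.3 kcal/mol above the complex of the two partners; C6-C1 is 2.41 Å long (bond order 0.28), C2-O8 is 1.67 Å long (0.54). The blind forecast that the transition state would be central does not hold: judged by how far the bond changes have come, the transition state is early.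

How high is that saddle point? The calculation gives a 21.3 kcal/mol barrier in electronic energy above the complex of the two partners at B3LYP-D3(BJ)/def2-SVP in the gas phase. Right beside it stands a 23.8 kcal/mol barrier in electronic energy above the complex of the two partners at ωB97M-V/def2-TZVP//B3LYP-D3(BJ)/def2-SVP in the gas phase. As for the height, the blind forecast of 28.0 kcal/mol for the barrier in electronic energy above the complex of the two partners at B3LYP-D3(BJ)/def2-SVP in the gas phase came out 6.7 kcal/mol too high.

The next place to look is on the product side of the saddle point, at the same two bonds and at the energy of the molecule there. On the computed path, 76% into the stretch of the path in which the bonds change, the electronic energy at B3LYP-D3(BJ)/def2-SVP in the gas phase stands at 0.5 kcal/mol above the complex of the two partners; C6-C1 is 1.75 Å long (bond order 0.87), C2-O8 is 1.39 Å long (0.95).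

How many stages does the path have? The blind forecast that the path would run in two stages does not hold: along the path the bonds change in one stage.

And do the two new bonds change together or one after the other? The forecast that C2-O8 would change before C6-C1 along the path has the numbers leaning in its favour: they put C2-O8 ahead, though not by enough on every measure for a firm call.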